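What is "the barrier" of the step below, and how does its value move with the kind of energy and with the starting point of the count?

In `[BH3-:1][NH3+:7].CC(C)OC[C:8](C)=[O:6]>>[BH2:1][NH2:7].CC(C)OC[C@@H:8](C)[OH:6]`, the boron B1 carries H1 and the nitrogen N7 carries H7, with a formal negative charge on B1 and a formal positive charge on N7. The carbonyl carbon C8 of the ketone bears a methyl group and a methylene group, and that methylene group is joined to an ether oxygen with an isopropyl group on it. As drawn, H7-O6 and H1-C8 form, H7-N7 and B1-H1 break, and C8-O6 drops to a single bond. As drawn, from left to right, this step is a transfer of two hydrogens from an amine borane to a carbonyl group.

How high is the saddle point of this step? Which kind of energy is being quoted, and from which zero? For the start, barriers are counted from the separated molecules; unless something else is named they are given in electronic energy, in the gas phase, at ωB97M-V/def2-TZVP//B3LYP-D3(BJ)/def2-SVP. On that count the step has a 5.6 kcal/mol barrier in electronic energy above the separated molecules at ωB97M-V/def2-TZVP//B3LYP-D3(BJ)/def2-SVP in the gas phase.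

Now the kinds of energy, one at a time. With zero-point energy included, the step has a 5.1 kcal/mol barrier in electronic energy with zero-point energy above the separated molecules at ωB97M-V/def2-TZVP//B3LYP-D3(BJ)/def2-SVP in the gas phase. In enthalpy, the step shows a 4.0 kcal/mol barrier in enthalpy above the separated molecules at ωB97M-V/def2-TZVP//B3LYP-D3(BJ)/def2-SVP in the gas phase. The free energy of activation is the free-energy difference between the saddle point and the chosen starting state at a given temperature and standard state. The harmonic treatment gives a 16.7 kcal/mol barrier in free energy (harmonic, 1 atm) above the separated molecules at ωB97M-V/def2-TZVP//B3LYP-D3(BJ)/def2-SVP in the gas phase. With the low modes treated after Grimme, the step has a 17.1 kcal/mol barrier in free energy (low modes after Grimme, 1 atm) above the separated molecules at ωB97M-V/def2-TZVP//B3LYP-D3(BJ)/def2-SVP in the gas phase. A change of standard state brings a 15.2 kcal/mol barrier in free energy (low modes after Grimme, 1 M) above the separated molecules at ωB97M-V/def2-TZVP//B3LYP-D3(BJ)/def2-SVP in the gas phase.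

From where else can the count begin? So far it has begun at the separated molecules. The two partners also form a complex, and that complex is a zero of its own. From there the step has a 17.4 kcal/mol barrier in electronic energy above the complex of the two partners at ωB97M-V/def2-TZVP//B3LYP-D3(BJ)/def2-SVP in the gas phase. How far apart do the two zeros lie? Counted from the complex of the two partners the barrier in electronic energy at B3LYP-D3(BJ)/def2-SVP in the gas phase is 14.9 kcal/mol higher than counted from the separated molecules. The depth of the complex is no sharp number here: in a double-zeta basis close partners borrow each other's basis functions, and that lowers both the complex and the transition state by a few kcal/mol against the separated molecules.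

Where does the step lead? The step has a reaction energy in electronic energy between the minima at the two ends of the path at B3LYP-D3(BJ)/def2-SVP in the gas phase that comes to -9.4 kcal/mol. It also has a reaction energy in electronic energy between the minima at the two ends of the path at ωB97M-V/def2-TZVP//B3LYP-D3(BJ)/def2-SVP in the gas phase that comes to -12.3 kcal/mol.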